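`CC(=O)[N-:4]/[N+:8](C)=[N:2]/C.C[C:5]([N+](=O)[O-])=[CH2:9]>>CC(=O)[N:4]1[N:8](C)[N:2](C)[C@@:5](C)([N+](=O)[O-])[CH2:9]1`

`C/[N:2]=[N+:8](\C)[N-:4]C(=O)C(F)(F)F.C[C:5]([N+](=O)[O-])=[CH2:9]>>C[N:2]1[N:8](C)[N:4](C(=O)C(F)(F)F)[CH2:9][C@@:5]1(C)[N+](=O)[O-]`

The two reactions drawn here belong to one class: read from left to right, each is a 1,3-dipolar cycloaddition of an azimine to an alkene.

The one change between the two drawings lies in the acyl group: the acetyl member has a methyl group on the carbonyl carbon, and the trifluoroacetyl member has a trifluoromethyl group there. This acyl group is bonded to N4, an end atom of the azimine and an atom that gains a bond in the reaction. The carbon of the changed group stands two bonds away from N4. The azimine is a chain of three nitrogens. N4 carries the acyl group and the formal negative charge, the middle atom N8 carries a methyl group and the formal positive charge, and N2, joined to N8 by a double bond, carries a second methyl group. The alkene is the same molecule in both members: C5 bears a methyl group and a nitro group, and C9 is the unsubstituted methylene end. In both members two new bonds form, N2-C5 and N4-C9, and no bond breaks as drawn. N2-N8 drops to a single bond, and C5-C9 drops to a single bond. Each product is a saturated five-membered ring of three nitrogens and two carbons. The acyl group remains on its ring nitrogen, the other two ring nitrogens each hold a methyl group, one ring carbon holds the methyl and nitro groups, and the other ring carbon is a methylene.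

The two barriers have the same kind of zero: the separated molecules; each structure is the one optimised at B3LYP-D3(BJ)/def2-SVP, whatever the level of its energy; electronic energy and the gas phase apply to every barrier here; a gap is called only where it is larger than 1.0 kcal/mol.

At M06-2X/def2-TZVP the barrier is 7.6 kcal/mol for the acetyl member and 10.4 kcal/mol for the trifluoroacetyl member: the two lie 2.8 kcal/mol apart, and the acetyl member has the lower barrier.

The barriers at ωB97M-V/def2-TZVP are 7.4 kcal/mol for the acetyl member and 9.8 kcal/mol for the trifluoroacetyl member, a gap of 2.4 kcal/mol with the acetyl member as the lower.

Between M06-2X/def2-TZVP and ωB97M-V/def2-TZVP the two barriers move by -0.2 kcal/mol (the acetyl member) and -0.6 kcal/mol (the trifluoroacetyl member): the gap (the trifluoroacetyl member's barrier less the acetyl member's) goes from +2.8 kcal/mol to +2.4 kcal/mol and so moves by 0.4 kcal/mol.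

Across 210 counted pairs of 168 reactions in this class, barriers move by 0.5 kcal/mol in the median, gaps by 0.2 kcal/mol, each taken without its sign; in eight of ten pairs the gap moves by 0.5 kcal/mol at most; 139 of the pairs have a gap that is called at M06-2X/def2-TZVP: at ωB97M-V/def2-TZVP the order is kept in 128 of these, turned round in none and too close to call in 11; this pair is one of those counted.

When a further pair of the class is taken up, the gap at M06-2X/def2-TZVP carries over to ωB97M-V/def2-TZVP as it is, within 0.5 kcal/mol in eight cases of ten; the barriers themselves move at least twice as far: 0.5 kcal/mol in the median against 0.2 kcal/mol; none of these numbers says how accurate either level is.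

For this pair the gap's move is 0.4 kcal/mol: within the 0.5 kcal/mol that covers eight cases of ten; the pair's order holds: the acetyl member has the lower barrier at M06-2X/def2-TZVP and at ωB97M-V/def2-TZVP.

How often such an estimate holds was counted on some computed cases of the class; for further cases it may hold less often.

Each member's transition state is the exo one; the endo paths are not compared here.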